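One group is swapped, formyl for methylthio, and I begin there. The formyl member is `C[C@@H]1[C@@H](C=O)[C@H]2N=C[C@@H]1N=N2`. The methylthio member is `CS[C@H]1[C@H]2N=C[C@H](N=N2)[C@@H]1C`. I write out the step for the formyl member with its labels: `C[C@@H]1[C@@H](C=O)[C@@H:9]2[N:7]=[N:2][C@H:8]1[CH:4]=[N:1]2>>C[C@@H]1[C@@H](C=O)[CH:9]=[N:1][CH:4]=[CH:8]1.[N:2]#[N:7]`. I read it off piece by piece. C8-N2 breaks. N7-C9 breaks. N2 and N7 leave as `N#N`. N1-C4 drops to a single bond. C8-C4 rises to a double bond, and so does C9-N1. The other product is `C[C@H]1C=CN=C[C@@H]1C=O`. Its ring has six atoms, five carbons and one nitrogen.

Now I place the change. The swapped group stands on the ring carbon bonded to C9. That ring carbon gains no bond and loses none. The change sits next to a reacting atom, then. The ring carbon bonded to C8 carries the methyl group in both members.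

Three questions are open. Does the swap change the barrier? How high is the barrier in each member? Does N7-C9, the bond beside the group, come apart at a different pace from C8-N2?

I need energies now, and I fix the ground for them: unless something else is named, barriers are counted from the reactant at its lowest located minimum and given in electronic energy, in the gas phase, at ωB97M-V/def2-TZVP//B3LYP-D3(BJ)/def2-SVP. In the calculation, going from the formyl member to the methylthio member lowers the barrier in electronic energy above the reactant at its lowest located minimum at ωB97M-V/def2-TZVP//B3LYP-D3(BJ)/def2-SVP in the gas phase by 1.6 kcal/mol, from 11.8 kcal/mol to 10.2 kcal/mol. I take that and move on.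

Next I open each transition state, and I want to know how far each bond has come. The bond orders are of Wiberg's kind, in the IAO basis and the charges are IAO charges, at B3LYP-D3(BJ)/def2-SVP. I begin with the bond beside the swapped group, N7-C9, and set C8-N2 against it. C8-N2 and N7-C9 are about equally far along at the transition state of the formyl member. Now I put the methylthio group on that carbon: C8-N2 and N7-C9 are about equally far along at the transition state of the methylthio member.

Where on the path do these saddle points sit? The transition state is early in both members.

I check what remains at the saddle point: the share of each breaking bond, then the charges on C8, N2, N7 and C9. The two members are about the same in the share of its change in bond order that C8-N2 has made, the share of its change in bond order that N7-C9 has made, the charge on C8, the charge on N2, the charge on N7 and the charge on C9, all at the transition state.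

Where does each step end? Each gives its ring and nitrogen. The reaction energy in electronic energy between the separate, relaxed molecules of the two sides at ωB97M-V/def2-TZVP//B3LYP-D3(BJ)/def2-SVP in the gas phase for the formyl member, -32.6 kcal/mol, is higher than that for the methylthio member, -35.2 kcal/mol.

I close with the numbers from the geometry calculation. The formyl member has a barrier of 8.0 kcal/mol in electronic energy above the reactant at its lowest located minimum at B3LYP-D3(BJ)/def2-SVP in the gas phase for the formyl member. The methylthio member has a barrier of 7.0 kcal/mol in electronic energy above the reactant at its lowest located minimum at B3LYP-D3(BJ)/def2-SVP in the gas phase for the methylthio member.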